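A forecaster with only these structures should think at once of two adjacent charges, poorly stabilised in the gas phase.

The step as drawn is `[O-:10][C@](OCC(F)(F)F)([NH2+:3]CCC)[C@@H]1[C@H](C[C@H](n2c(=O)nc(N)c(c2)Br)O1)O.[O:9]=[c:7]1[nH:4]cccc1>>FC(F)(F)CO[C@]([OH:10])([C@H]1O[C@H](C[C@@H]1O)n1cc(c(N)nc1=O)Br)[NH:3]CCC.[OH:9][c:7]1[n:4]cccc1`.

The step is a proton relay by way of 2-pyridone that turns a zwitterionic tetrahedral adduct into the neutral one.

What do the drawings say about the atoms? In the substrate, N3 bears H3 and a formal positive charge, and O10 bears a formal negative charge. N3 and O10 stand on the same carbon. In the pyridone, N4 bears H4 and C7 bears O9. Two bonds break, N3-H3 and N4-H4. Two bonds form, O10-H4 and H3-O9. In the product, O9-C7 becomes single.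

How high should the barrier be? The forecaster reasoned that neutralising the two charges would release a great deal of energy. It reasoned that this release would more than pay for the small cost of changing the pyridone's form. The forecaster thought that the shift would need little reorganisation of heavy atoms. It judged that zero-point loss in the moving protons would reduce the barrier further. The forecaster concluded with one figure for the barrier.

Where should H4 stand at the saddle point? The forecaster expected H4 to move first, because the oxyanion would be the strongest driving force. It judged the nitrogen-hydrogen bond of the pyridone to be fairly acidic. The forecaster expected H4 to be roughly shared and slightly closer to N4. It concluded with a length for N4-H4 and a length for O10-H4.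

Now the calculation, and the energy comes first.

The source of the structures and energies is OrbMol v2, which is a neural network potential.

Counting starts at the minimum on the reactant side, in gas-phase free energy (Grimme's treatment of low modes, 1 atm and 298 K); in that minimum the molecules form a single complex.

The climb comes out as a barrier of 2.0 kcal/mol. The barrier starts from one arrangement and conformer of the partners, and a lower one may exist.

The blind forecast of 2.5 kcal/mol for the barrier lay 0.5 kcal/mol too high.

The balance of the step is a reaction energy of -1.0 kcal/mol from one end of the path to the other, the products lying together as one complex.

What happens around H3? The reactant has an N3-H3 length of 1.05 Å in the path's first minimum, and the saddle point has an N3-H3 separation of 1.17 Å at the saddle.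

On the other side of that proton, the product has H3-O9 measuring 1.00 Å in the path's last minimum, and the saddle point has an H3-O9 length of 1.34 Å at the transition state.

How do the bonds around H3 look in terms of bond order? Bond orders are Wiberg values, by GFN2-xTB. The saddle point carries N3-H3 with a bond order of 0.57 in the transition state and H3-O9 with a bond order of 0.31, along with O9-C7 with a bond order of 1.34.

The bonds around H4 come next, and the same measure gives N4-H4 with a bond order of 0.35 and O10-H4 with a bond order of 0.52.

What of the distances around H4? The bond that breaks shows N4-H4 of length 1.05 Å at the reactant end of the path, and the saddle point shows an N4-H4 distance of 1.37 Å at the transition state.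

The guess of 1.20 Å for N4-H4 lay 0.17 Å too short.

For the bond that forms, the product has O10-H4 at 1.00 Å in the path's last minimum, and the saddle point has O10-H4 of length 1.14 Å at the saddle point.

The forecast of 1.33 Å for O10-H4 turned out 0.19 Å too long. The potential imitates ωB97M-V/def2-TZVPD. To match DFT on similar steps, the energy of the saddle point was lowered by three tenths of a kcal/mol.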